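Look at what sits on or next to the reacting atoms as drawn: `c1cc([C:7]([CH:2]=[C:3]=[O:4])=[O:10])co1.[CH:5]#[CH:9]>>c1cc(-[c:7]2[cH:2][c:3](=[O:4])[cH:9][cH:5][o:10]2)co1`. The step drawn here, read from left to right, is a [4+2] cycloaddition of an alpha-oxoketene with an alkyne to a 4H-pyran-4-one.

One partner, `c1cc([C:7]([CH:2]=[C:3]=[O:4])=[O:10])co1`, holds a ketene unit: C2 is double-bonded to C3, and C3 is double-bonded to O4. C2 bears one hydrogen and is joined to the ketone carbon C7. C7 carries the ketone oxygen O10 and a furan ring, attached through the ring carbon one atom removed from the furan oxygen. None of the furan atoms carries a label. The four atoms O10, C7, C2 and C3 make a chain of double, single and double bonds, with O4 on the C3 end.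

The other partner, `[CH:5]#[CH:9]`, is acetylene itself. C5 and C9 are joined by a triple bond, and each bears one hydrogen and no other group.

The two ends of the chain, O10 and C3, each take up one alkyne carbon. Two bonds form: O10-C5 is a new bond from the ketone oxygen to one alkyne carbon, and C3-C9 is a new bond from the ketene carbon to the other. Inside the chain, O10-C7 drops to a single bond, C2-C3 drops to a single bond, and C7-C2 rises to a double bond. The triple bond C5-C9 becomes a double bond. No hydrogen changes its atom.

New in `c1cc(-[c:7]2[cH:2][c:3](=[O:4])[cH:9][cH:5][o:10]2)co1` is a six-membered ring with O10 as its ring oxygen. C3 bears the carbonyl oxygen O4, C7 bears the furan ring, and C2, C5 and C9 bear one hydrogen each.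

Both barriers are electronic energies in the gas phase, counted from the separated molecules, on geometries from B3LYP-D3(BJ)/def2-SVP. This step's barrier reads 14.4 kcal/mol at B3LYP-D3(BJ)/def2-SVP and 18.0 kcal/mol at B3LYP-D3(BJ)/def2-TZVP, a move by +3.6 kcal/mol. Eight of ten of the 127 steps of its class computed alike show a move between +2.9 kcal/mol and +4.1 kcal/mol, with a median of +3.4 kcal/mol: this step lies inside that span. In eight of ten or more of these steps the class's median, added to the barrier at B3LYP-D3(BJ)/def2-SVP, gave the barrier at B3LYP-D3(BJ)/def2-TZVP to within 0.7 kcal/mol: on a next step of the class computed alike allow for that much. For this step the sum is 17.8 kcal/mol and the barrier at B3LYP-D3(BJ)/def2-TZVP 18.0 kcal/mol: 0.2 kcal/mol apart, within the allowance; taken as it is, the barrier at B3LYP-D3(BJ)/def2-SVP misses that at B3LYP-D3(BJ)/def2-TZVP by 3.6 kcal/mol; this step is one of the 127 steps counted.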